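`C[C:3](C)=[N+:1](C(F)F)[BH3-:7]`

Student: Which bonds change in this step, and how far does its barrier depend on the kind of calculation?

Tutor: H7-C3 has to be made and B7-H7 has to be broken in `C[C:3](C)=[N+:1](C(F)F)[BH3-:7]>>C[CH:3](C)[N:1](C(F)F)[BH2:7]`. The step drawn here, read from left to right, is a hydride shift from boron to carbon in the Lewis adduct of a borane and an imine. The step starts from the Lewis adduct of the borane and the imine, and the B-N bond stays; the saddle point and the path are computed here for that adduct alone, in the gas phase. In the reactant, B7 carries three hydrogens, H7 among them, and the formal negative charge. N1 carries the formal positive charge and has three neighbours: B7, the carbon of a difluoromethyl group, and C3, to which it is double-bonded. C3 bears two methyl groups. The C3-N1 bond drops to a single bond. In the product, C3 bears the former H7 beside its two methyl groups, B7 bears two hydrogens, and the formal charges on B7 and N1 are gone. The geometries come from B3LYP-D3(BJ)/def2-SVP; the barriers, electronic energies in the gas phase, count from the reactant at its lowest located minimum. 23.1 kcal/mol at B3LYP/def2-SVP, 22.6 kcal/mol at B3LYP-D3(BJ)/def2-SVP: this step's barrier moves by -0.5 kcal/mol between the two. In its class the 108 steps computed alike have a median move of 0.0 kcal/mol; the middle eight tenths reach from -0.5 kcal/mol to +0.6 kcal/mol: this step lies at the lower edge of that span. The class's median move is small, 0.0 kcal/mol, so it is the allowance that counts; the class's median added to the barrier at B3LYP/def2-SVP estimates the barrier at B3LYP-D3(BJ)/def2-SVP for a next step computed alike, 0.6 kcal/mol being the allowance: in eight of ten cases or more a counted step stayed within the allowance. Left as they are, this step's two barriers are 0.5 kcal/mol apart; with the median added the sum reads 23.1 kcal/mol and misses by 0.5 kcal/mol: within the allowance. This step is itself among the 108 steps counted.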